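The question is which bonds change on the two paths by which `O=C1OC[C@H]1c1ccccn1` splits into two molecules, what the two transition states look like, and how high each barrier is.

In the labelled structure `O=[C:1]1[O:2][CH2:8][C@H:3]1c1ccccn1` the ring has four atoms: the carbonyl carbon C1, the ring oxygen O2, the methylene carbon C8 and the carbon C3. C1 carries the carbonyl oxygen outside the ring and is bonded to O2 and to C3. C8 links O2 to C3 and carries two hydrogens. C3 carries one hydrogen and the pyridine ring, attached through the ring carbon next to the nitrogen. A four-membered ring can split across either pair of opposite bonds, and each pair gives one path.

The loss of a ketene path is written `O=[C:1]1[O:2][CH2:8][C@H:3]1c1ccccn1>>O=[C:1]=[CH:3]c1ccccn1.[O:2]=[CH2:8]`. C3-C8 and O2-C1 break, while C3-C1 and C8-O2 each rise to a double bond. C1 stays bonded to C3, and O2 and C8 leave as formaldehyde. The loss of carbon dioxide path is written `O=[C:1]1[O:2][CH2:8][C@H:3]1c1ccccn1>>O=[C:1]=[O:2].c1ccc([CH:3]=[CH2:8])nc1`. Here C3-C1 and C8-O2 break, while C3-C8 and O2-C1 each rise to a double bond. C1 stays bonded to O2, and C3 and C8 remain joined as a vinyl group. The pyridine ring stays on C3 on both paths, so it ends up on the ketene in one case and on the alkene in the other.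

The forecaster reasoned that carbon dioxide would be an exceptionally stable fragment. It reasoned that the new double bond between C3 and C8 would be conjugated with the pyridine ring. The forecaster thought that the ketene and formaldehyde would be much less stable fragments. The forecaster judged that the pyridine ring would help both paths alike and would not tip the balance. The forecaster argued that the pull toward the stable products should carry over into the transition state. The forecaster expected that the loss of carbon dioxide path would have the lower barrier. The forecaster guessed a size for the gap between the two barriers as well.

Unless something else is named, an energy here is an electronic energy at ωB97M-V/def2-TZVP on geometries from B3LYP-D3(BJ)/def2-SVP in the gas phase, and a barrier is counted from the reactant at its lowest located minimum. On the order of the two barriers, the blind forecast that the loss of carbon dioxide path would have the lower barrier holds: the barrier in electronic energy above the reactant at its lowest located minimum at ωB97M-V/def2-TZVP//B3LYP-D3(BJ)/def2-SVP in the gas phase on the loss of a ketene path, 59.0 kcal/mol, is higher than that on the loss of carbon dioxide path, 41.2 kcal/mol. The blind forecast of 15.0 kcal/mol for the gap by which the loss of carbon dioxide path would lie below the other, both barriers taken in electronic energy above the reactant at its lowest located minimum at ωB97M-V/def2-TZVP//B3LYP-D3(BJ)/def2-SVP in the gas phase, came out 2.8 kcal/mol too small.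

Each barrier belongs to a saddle point, and the two geometries come next. To follow the changing bonds, bond orders are Wiberg bond orders in the IAO basis, at B3LYP-D3(BJ)/def2-SVP. The optimised structure for the ketene channel has C3-C8 at 2.50 Å and O2-C1 at 1.59 Å at the transition state of the loss of a ketene path. C3-C8 has made 71% of its change in bond order, and O2-C1 has made 41% of its change in bond order. C3-C8 is further along than O2-C1 at the transition state of the loss of a ketene path.

The other pair of ring bonds opens in the carbon dioxide channel. Its saddle point has C3-C1 at 1.89 Å and C8-O2 at 2.01 Å at the transition state of the loss of carbon dioxide path. C3-C1 has made 52% of its change in bond order, and C8-O2 has made 66% of its change in bond order. As to the place of each saddle point along its path, the transition state is central in both paths.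

The end points of the two paths are the separated fragments. For the overall change, the reaction energy in electronic energy between the separate, relaxed molecules of the two sides at ωB97M-V/def2-TZVP//B3LYP-D3(BJ)/def2-SVP in the gas phase on the loss of carbon dioxide path, -11.4 kcal/mol, is lower than that on the loss of a ketene path, 33.9 kcal/mol.

Setting the two paths side by side, the loss of carbon dioxide path is favoured over the loss of a ketene path, of the paths computed. In numbers, the barrier in electronic energy above the reactant at its lowest located minimum at ωB97M-V/def2-TZVP//B3LYP-D3(BJ)/def2-SVP in the gas phase of the loss of a ketene path lies 17.8 kcal/mol above that of the loss of carbon dioxide path.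

One comparison remains, with the method that produced the geometries. There, the barrier in electronic energy above the reactant at its lowest located minimum at B3LYP-D3(BJ)/def2-SVP in the gas phase on the loss of a ketene path, 50.9 kcal/mol, is higher than that on the loss of carbon dioxide path, 36.6 kcal/mol.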